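Which bonds have to be made and broken in `COC(=O)[C:9](S(C)(=O)=O)=[N+:5]=[N-:6].N#CC[C:1]#[CH:3]>>COC(=O)[C@@:9]1(S(C)(=O)=O)[N:5]=[N:6][CH:3]=[C:1]1CC#N`?

Two bonds have to be made, C9-C1 and N6-C3. What has to be given up lies within two multiple bonds, C9-N5 and C1-C3.

As drawn, from left to right, this step is a 1,3-dipolar cycloaddition of a diazo compound to an alkyne.

Take the left side one molecule at a time. `COC(=O)[C:9](=[N+:5]=[N-:6])S(C)(=O)=O` is the diazo compound: C9 is double-bonded to N5, and N5 to N6, with a formal plus charge on N5 and a formal minus charge on N6. C9 also carries a methyl ester group and a methylsulfonyl group. `[CH:3]#[C:1]CC#N` is the alkyne, with its triple bond between C1 and C3. C3 is the terminal carbon and bears a hydrogen, while C1 bears a cyanomethyl group, whose methylene carbon separates the cyano group from C1.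

The ends pair up in one particular way as drawn: C9 of the diazo compound joins C1, the alkyne carbon with the side chain, and N6 joins the terminal carbon C3. No two atoms joined on the left come apart entirely. On the product side C9-N5 drops to a single bond, and C1-C3 is a double bond where the left side has a triple one.

The product `COC(=O)[C@@:9]1(S(C)(=O)=O)[N:5]=[N:6][CH:3]=[C:1]1CC#N` is one molecule, with a five-membered ring made of C9, N5, N6, C3 and C1, and the two formal charges are gone. C9 is now a ring carbon with four bonds to non-hydrogen atoms, and the product is drawn with one definite configuration there.

In this class two molecules become one; geometries, harmonic frequencies and energies are all computed at B3LYP-D3(BJ)/def2-SVP in the gas phase; both reaction energies are taken between the separate, relaxed molecules of the two sides, the reactant side's energy being taken off the product side's; each species counts as an ideal gas at 1 atm, 298.15 K. This step's reaction energy is -54.9 kcal/mol in electronic energy and -37.3 kcal/mol in free energy: a correction of +17.6 kcal/mol. The entropy term alone comes to +14.8 kcal/mol: the product is one molecule where two moved and turned freely, and that motion is now vibration; the remaining +2.8 kcal/mol of the correction comes from zero-point energy and thermal enthalpy. For the 22,021 computed steps of whatever class in which two molecules become one, the largest with 28 non-hydrogen atoms, around a median of +18.1 kcal/mol, four in five of the corrections lie from +16.1 kcal/mol to +19.7 kcal/mol; without a class to go by, the estimate is the electronic reaction energy plus 18.1 kcal/mol, give or take 2.0 kcal/mol. That count is mostly of cycloadditions, though, and a whole class of any kind can lie outside its margin, often at about 15 kcal/mol. +17.6 kcal/mol is the median correction of 479 counted steps of this one class; four in five of them lie from +15.8 kcal/mol to +19.3 kcal/mol; this step's own correction lies inside that range. With the class known, add 17.6 kcal/mol to a further step's electronic reaction energy to get the one in free energy, with a margin of 1.8 kcal/mol, that range's farthest reach from its median; it is the correction's spread that the margin measures: how accurate the reaction energy is at this level is another matter. Here the rule by the count of molecules yields -36.8 kcal/mol and the calculation -37.3 kcal/mol: a gap of 0.5 kcal/mol, inside that rule's margin of 2.0 kcal/mol. With the class's median, -54.9 kcal/mol plus 17.6 kcal/mol, the estimate for this step, -37.3 kcal/mol, meets the computed value to the tenth; on this step the class's rule is the closer of the two.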